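In `Cl[C:7]#[N+:5][O-:4].c1coc([CH:9]=[O:3])n1>>Cl[C:7]1=[N:5][O:4][C@H:9](c2ncco2)[O:3]1`, the bonds to be made are C7-O3 and O4-C9. As drawn, from left to right, this step is a 1,3-dipolar cycloaddition of a nitrile oxide to a carbonyl group.

What is lost on the way across? C7-N5, triple on the left, stands double on the right, and O3-C9 drops to a single bond. No pair of atoms bonded on the left is parted on the right.

What are the two molecules on the left? The nitrile oxide has chlorine on C7 and the chain C7, N5, O4, with a positive formal charge on N5 and a negative one on O4. The second molecule is an aldehyde: C9 carries O3 as its carbonyl oxygen, one hydrogen and an oxazole ring, joined through the ring carbon that lies between the ring oxygen and the ring nitrogen.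

What stands on the right? One molecule with no formal charges and a new five-membered ring of C7, N5, O4, C9 and O3. In that ring C7 bears the chlorine. C9, bonded to O3 and O4, bears the hydrogen and the oxazole ring, and is a stereocentre drawn with one configuration.

The comparison is of electronic energies in the gas phase; the geometries come from B3LYP-D3(BJ)/def2-SVP and stay the same at both levels; each reaction energy is taken between the separate, relaxed molecules of the two sides.

This step's reaction energy reads -36.2 kcal/mol at B3LYP-D3(BJ)/def2-SVP and -33.2 kcal/mol at B3LYP-D3(BJ)/def2-TZVP; that is a shift of +3.0 kcal/mol.

Within the class, over 73 counted steps, the shift has a median of +3.9 kcal/mol, eight of ten from +2.8 kcal/mol to +4.9 kcal/mol; this step, one of those counted, lies inside that span.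

For a further step of this class, its reaction energy at B3LYP-D3(BJ)/def2-SVP plus 3.9 kcal/mol stands for the one at B3LYP-D3(BJ)/def2-TZVP, with a margin of 1.1 kcal/mol (how far the span above reaches from its median); such a margin covers the move from one level to the other and says nothing of the error left at the second.

On this step: -36.2 kcal/mol plus 3.9 kcal/mol gives -32.3 kcal/mol, where B3LYP-D3(BJ)/def2-TZVP gives -33.2 kcal/mol; the difference, 0.9 kcal/mol, is inside the margin. B3LYP-D3(BJ)/def2-TZVP puts this step's reaction energy too high: on the same geometries ωB97M-V/def2-TZVP gives -45.7 kcal/mol.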